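What does it take to make the new bonds in the step `C/[N+:9]([CH2-:4])=[CH:3]/[C:5](C)=O.CO[C:8](C)=[CH2:2]>>CO[C@@:8]1(C)[C@@H:3]([C:5](C)=O)[N:9](C)[CH2:4][CH2:2]1`, and how high is its barrier? C3-C8 and C4-C2 are the two bonds to be made, and C8-C2 drops to a single bond. As drawn, from left to right, this step is a 1,3-dipolar cycloaddition of an azomethine ylide to an alkene. The ylide `[CH2-:4]/[N+:9](C)=[CH:3]\[C:5](C)=O` is an open chain through C3, N9 and C4. N9 carries a methyl group and a formal positive charge, with a double bond to C3 and a single bond to C4. C4 is a methylene end with a formal negative charge. C3 bears one hydrogen and an acetyl group, whose carbonyl carbon is C5. The alkene `[CH2:2]=[C:8](C)OC` has a methylene end, C2, and a second end, C8, which bears a methoxy group and a methyl group. In the product `CO[C@:8]1(C)[CH2:2][CH2:4][N:9](C)[C@@H:3]1[C:5](C)=O` a five-membered ring of N9, C3, C8, C2 and C4 is new. N9 is now a neutral amine nitrogen with three single bonds. C3 now bears N9, C8, a hydrogen and the acetyl group, and C8 bears C3, C2, the methoxy group and the methyl group, which makes both of them stereocentres. C4 and C2 are now ring methylene groups. The transition state is endo, with the acetyl carbonyl group s-cis to the C3-N9 double bond. Endo and exo go by the alkene's methyl group here, and not by its ether group. In the steps of this class two molecules meet at the saddle point; either barrier is a height above the separated molecules; energies, harmonic frequencies and geometries are from B3LYP-D3(BJ)/def2-SVP, each gas ideal, 1 atm, 298.15 K. Three terms lead from the electronic barrier to the free energy of activation: zero-point energy, thermal enthalpy, and minus the temperature times the entropy, each as a change. This step's barrier: 2.7 kcal/mol in electronic energy, 18.2 kcal/mol in free energy; the correction is +15.5 kcal/mol. The entropy term alone comes to +14.6 kcal/mol: at the saddle point two molecules move as one unit, and free motion has turned into vibration. Among 170 steps of this class the correction runs from +13.3 kcal/mol to +15.2 kcal/mol in four cases of five, with +14.3 kcal/mol as its median; the step told here lies over that range. Add 14.3 kcal/mol to a further step's electronic barrier to estimate its barrier in free energy; of the class's counted steps at least four in five lay within the margin, 1.0 kcal/mol. 2.7 kcal/mol plus 14.3 kcal/mol makes 17.0 kcal/mol; computed: 18.2 kcal/mol; the gap, 1.2 kcal/mol, lies outside the margin.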